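`O=C(C(F)(F)F)/[CH:2]=[S+:9]/[O-:5].FC(F)(F)OC[C:7]#[CH:4]`

The ring in which the bonds change at the saddle point has five atoms, C2, S9, O5, C4 and C7, and it belongs to this reaction: `O=C(C(F)(F)F)/[CH:2]=[S+:9]/[O-:5].FC(F)(F)OC[C:7]#[CH:4]>>O=C(C(F)(F)F)[C@@H:2]1[S:9][O:5][CH:4]=[C:7]1COC(F)(F)F`. On the left stands a sulfine. C2 carries a hydrogen and a carbonyl group that bears a trifluoromethyl group, C2 is double-bonded to S9, and S9 holds O5, with a positive formal charge on S9 and a negative one on O5. Its partner has the triple bond C7-C4. C4 carries a hydrogen, and C7 carries a methylene group joined through oxygen to a trifluoromethyl group. Two bonds form, C2-C7 and O5-C4. C2-S9 drops to a single bond, and C7-C4 is a double bond in the product. The step drawn here, read from left to right, is a 1,3-dipolar cycloaddition of a sulfine (a thiocarbonyl oxide) to an alkyne. This sulfine has two forms, and this step starts from the one with the larger group on carbon across from the oxygen; its barrier and reaction energy count from that form alone.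

What I want from the calculation is plain. How high is the barrier for this step, how far does that number differ from one level to another, and how much energy separates the two sides? The saddle point and the minima on both sides were optimised at B3LYP-D3(BJ)/def2-SVP, and every other level here is a single point on those geometries. Unless something else is named, barriers are counted from the separated molecules and given in electronic energy, in the gas phase, at B3LYP-D3(BJ)/def2-SVP.

Begin with what each change of level does to the barrier. Keep the same functional and change the basis set: from B3LYP-D3(BJ)/def2-SVP to B3LYP-D3(BJ)/def2-TZVP//B3LYP-D3(BJ)/def2-SVP the barrier, counted from the separated molecules, rises by 10.6 kcal/mol; both barriers are in electronic energy in the gas phase. Now change the functional on the same basis set: from B3LYP-D3(BJ)/def2-SVP to PBE0-D3(BJ)/def2-SVP//B3LYP-D3(BJ)/def2-SVP the barrier, counted from the separated molecules, moves by 0.0 kcal/mol: the two values count as about the same; both barriers are in electronic energy in the gas phase. Two further levels use one other functional with two basis sets. With the first of them, from B3LYP-D3(BJ)/def2-SVP to M06-2X/6-31G(d)//B3LYP-D3(BJ)/def2-SVP the barrier, counted from the separated molecules, rises by 2.9 kcal/mol; both barriers are in electronic energy in the gas phase. With the second, from B3LYP-D3(BJ)/def2-SVP to M06-2X/6-311+G(d,p)//B3LYP-D3(BJ)/def2-SVP the barrier, counted from the separated molecules, rises by 5.4 kcal/mol; both barriers are in electronic energy in the gas phase. One functional remains, and for it from B3LYP-D3(BJ)/def2-SVP to ωB97X-D/6-311+G(d,p)//B3LYP-D3(BJ)/def2-SVP the barrier, counted from the separated molecules, rises by 9.3 kcal/mol; both barriers are in electronic energy in the gas phase.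

Now the barriers themselves, level by level. The level of the geometries puts the step at a 7.5 kcal/mol barrier in electronic energy above the separated molecules at B3LYP-D3(BJ)/def2-SVP in the gas phase. Next in line stands an 18.1 kcal/mol barrier in electronic energy above the separated molecules at B3LYP-D3(BJ)/def2-TZVP//B3LYP-D3(BJ)/def2-SVP in the gas phase. Then comes a 7.5 kcal/mol barrier in electronic energy above the separated molecules at PBE0-D3(BJ)/def2-SVP//B3LYP-D3(BJ)/def2-SVP in the gas phase. The pair that shares a functional opens with a 10.4 kcal/mol barrier in electronic energy above the separated molecules at M06-2X/6-31G(d)//B3LYP-D3(BJ)/def2-SVP in the gas phase. Its second member has a 12.9 kcal/mol barrier in electronic energy above the separated molecules at M06-2X/6-311+G(d,p)//B3LYP-D3(BJ)/def2-SVP in the gas phase. The list closes with a 16.8 kcal/mol barrier in electronic energy above the separated molecules at ωB97X-D/6-311+G(d,p)//B3LYP-D3(BJ)/def2-SVP in the gas phase.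

The other end of the path is the product, and the last question is what the step yields in energy, taken in the same order of levels. The calculation gives a reaction energy of -67.0 kcal/mol in electronic energy between the separate, relaxed molecules of the two sides at B3LYP-D3(BJ)/def2-SVP in the gas phase. Next in line stands a reaction energy of -49.0 kcal/mol in electronic energy between the separate, relaxed molecules of the two sides at B3LYP-D3(BJ)/def2-TZVP//B3LYP-D3(BJ)/def2-SVP in the gas phase. Then comes a reaction energy of -74.6 kcal/mol in electronic energy between the separate, relaxed molecules of the two sides at PBE0-D3(BJ)/def2-SVP//B3LYP-D3(BJ)/def2-SVP in the gas phase. The pair that shares a functional opens with a reaction energy of -70.8 kcal/mol in electronic energy between the separate, relaxed molecules of the two sides at M06-2X/6-31G(d)//B3LYP-D3(BJ)/def2-SVP in the gas phase. Its second member has a reaction energy of -66.4 kcal/mol in electronic energy between the separate, relaxed molecules of the two sides at M06-2X/6-311+G(d,p)//B3LYP-D3(BJ)/def2-SVP in the gas phase. The list closes with a reaction energy of -64.0 kcal/mol in electronic energy between the separate, relaxed molecules of the two sides at ωB97X-D/6-311+G(d,p)//B3LYP-D3(BJ)/def2-SVP in the gas phase. Outside that comparison, for steps of this kind the more reliable ωB97M-V/def2-TZVP puts the reaction energy about 7 kcal/mol higher than ωB97X-D/6-311+G(d,p) does, which would make it about -57 kcal/mol for this step. ωB97M-V/def2-TZVP also gives this step a barrier of 19.9 kcal/mol.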